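What barrier does the step `C/[N+:2]([CH2-:4])=[CH:8]/[C:9](C)=O.CO/[CH:7]=[CH:3]/C>>CO[C@@H:7]1[CH2:4][N:2](C)[C@H:8]([C:9](C)=O)[C@H:3]1C` have, and what number does each level of theory give for this one saddle point?

Two bonds have to be made, C8-C3 and C4-C7, and the drawing shows no bond that breaks outright. C3-C7 and N2-C8 each drop to a single bond. In the first reactant, N2 carries the formal positive charge and a methyl group, C4 is the methylene end with the formal negative charge, and C8 carries the carbonyl group at C9. In the second reactant, C7 carries the methoxy group and C3 a methyl group. The new bond C4-C7 therefore reaches the carbon with the methoxy group, and the new bond C8-C3 reaches the carbon with the methyl group. In the product, N2, C4, C7, C3 and C8 stand in a five-membered ring.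

The step drawn here, read from left to right, is a 1,3-dipolar cycloaddition of an azomethine ylide to an alkene.

The transition state has the endo shape, with the carbonyl group at C9 s-cis to the N2-C8 double bond. It and the minima on both sides were optimised at B3LYP-D3(BJ)/def2-SVP in the gas phase, and every other level here is a single point on those geometries. How high is the barrier, and what is the reaction energy? Unless something else is named, barriers are counted from the separated molecules and given in electronic energy, in the gas phase, at B3LYP-D3(BJ)/def2-SVP. The calculation gives a barrier of 6.4 kcal/mol in electronic energy above the separated molecules at B3LYP-D3(BJ)/def2-SVP in the gas phase. The step as a whole comes out with a -48.0 kcal/mol reaction energy in electronic energy between the separate, relaxed molecules of the two sides at B3LYP-D3(BJ)/def2-SVP in the gas phase.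

What is the dispersion term worth here? At B3LYP-D3(BJ)/def2-SVP, in electronic energy, the D3(BJ) dispersion term lowers the barrier, counted from the separated molecules, by 11.1 kcal/mol.

The next level is B3LYP/def2-SVP, the same functional and basis set with that term taken away. Its single point yields a barrier of 17.5 kcal/mol in electronic energy above the separated molecules at B3LYP/def2-SVP//B3LYP-D3(BJ)/def2-SVP in the gas phase. For the step as a whole, it yields a -38.9 kcal/mol reaction energy in electronic energy between the separate, relaxed molecules of the two sides at B3LYP/def2-SVP//B3LYP-D3(BJ)/def2-SVP in the gas phase.

What number comes with a second basis set? That level is B3LYP/6-31G(d). Its single point returns a barrier of 16.5 kcal/mol in electronic energy above the separated molecules at B3LYP/6-31G(d)//B3LYP-D3(BJ)/def2-SVP in the gas phase. The two sides of the step stand apart by a -40.8 kcal/mol reaction energy in electronic energy between the separate, relaxed molecules of the two sides at B3LYP/6-31G(d)//B3LYP-D3(BJ)/def2-SVP in the gas phase. In electronic energy in the gas phase, the change from B3LYP-D3(BJ)/def2-SVP to B3LYP/6-31G(d)//B3LYP-D3(BJ)/def2-SVP raises the barrier, counted from the separated molecules, by 10.1 kcal/mol.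

The remaining level has another functional and another basis set, PBE0-D3(BJ)/def2-TZVP. Here the saddle point comes with a barrier of 8.9 kcal/mol in electronic energy above the separated molecules at PBE0-D3(BJ)/def2-TZVP//B3LYP-D3(BJ)/def2-SVP in the gas phase. The step as a whole carries a -51.6 kcal/mol reaction energy in electronic energy between the separate, relaxed molecules of the two sides at PBE0-D3(BJ)/def2-TZVP//B3LYP-D3(BJ)/def2-SVP in the gas phase. In electronic energy in the gas phase, the change from B3LYP-D3(BJ)/def2-SVP to PBE0-D3(BJ)/def2-TZVP//B3LYP-D3(BJ)/def2-SVP raises the barrier, counted from the separated molecules, by 2.5 kcal/mol. Endo and exo go by the alkene's methyl group here, and not by its ether group.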